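A: Start from the reactant as drawn, `C1N[CH2:7][C@H:2]([OH:3])[C:5]1=[O:9]`. It is a five-membered ring with one nitrogen. C2 carries the hydroxyl group, O3 with H3, and stands next to the ketone carbon C5, which is double-bonded to O9. On its other side C2 is joined to the methylene C7, and C7 is joined to the ring nitrogen.

B: And the product?

A: `C1N[CH2:7][C:5]1([OH:9])[CH:2]=[O:3]`. Here C7 is bonded to C5, so the ring has four members. C5 now carries the hydroxyl group, O9 with the former H3, and C2 hangs outside the ring as an aldehyde carbon.

B: Then four bonds are redrawn.

A: Yes. C2-C7 breaks and C7-C5 forms: the methylene carbon moves from the carbinol carbon to the ketone carbon. O3-H3 breaks and O9-H3 forms: the proton moves from one oxygen to the other. Along with that, O3-C2 rises to a double bond and C5-O9 drops to a single bond.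

B: All in the same step?

A: The calculation treats it as one step, and at the saddle point the reacting atoms form a ring of six atoms.

B: How high is that saddle point, and how does the product end compare with the reactant end?

A: A convention is needed for that: unless something else is named, an energy here is an electronic energy at B3LYP-D3(BJ)/def2-SVP in the gas phase, and a barrier is counted from the minimum at the reactant end of the path. The saddle point and the minima on both sides of it were optimised there. The calculation gives a barrier of 50.8 kcal/mol in electronic energy above the minimum at the reactant end of the path at B3LYP-D3(BJ)/def2-SVP in the gas phase. For the two ends it gives a reaction energy of 19.3 kcal/mol in electronic energy between the minima at the two ends of the path at B3LYP-D3(BJ)/def2-SVP in the gas phase.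

B: Every other level is then a single point on those geometries. What happens when the same functional is used bare?

A: Going from B3LYP-D3(BJ)/def2-SVP to B3LYP/def2-SVP//B3LYP-D3(BJ)/def2-SVP, in electronic energy in the gas phase, moves the barrier, counted from the minimum at the reactant end of the path, by 0.0 kcal/mol, which counts as about the same. The calculation gives a reaction energy of 19.2 kcal/mol in electronic energy between the minima at the two ends of the path at B3LYP/def2-SVP//B3LYP-D3(BJ)/def2-SVP in the gas phase.

B: Next functional, with the next basis set. What does the barrier do?

A: Going from B3LYP-D3(BJ)/def2-SVP to M06-2X/def2-TZVP//B3LYP-D3(BJ)/def2-SVP, in electronic energy in the gas phase, raises the barrier, counted from the minimum at the reactant end of the path, by 3.5 kcal/mol. For the two ends the calculation gives a reaction energy of 19.3 kcal/mol in electronic energy between the minima at the two ends of the path at M06-2X/def2-TZVP//B3LYP-D3(BJ)/def2-SVP in the gas phase.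

B: And the third functional, same basis set?

A: Going from B3LYP-D3(BJ)/def2-SVP to ωB97M-V/def2-TZVP//B3LYP-D3(BJ)/def2-SVP, in electronic energy in the gas phase, raises the barrier, counted from the minimum at the reactant end of the path, by 3.9 kcal/mol. The calculation gives a reaction energy of 19.3 kcal/mol in electronic energy between the minima at the two ends of the path at ωB97M-V/def2-TZVP//B3LYP-D3(BJ)/def2-SVP in the gas phase.

B: Put the four barriers side by side for me.

A: By the calculation, on the geometries optimised at B3LYP-D3(BJ)/def2-SVP, the saddle point's and those of the minima on both sides, the barrier in electronic energy above the minimum at the reactant end of the path in the gas phase comes to 50.8 kcal/mol at B3LYP/def2-SVP, 54.3 kcal/mol at M06-2X/def2-TZVP, 54.7 kcal/mol at ωB97M-V/def2-TZVP and 50.8 kcal/mol at B3LYP-D3(BJ)/def2-SVP.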